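`N[NH:6][NH:4][CH3:8].[H]/[N:1]=[C:5](/C)N`

At the saddle point the reacting atoms form a ring of six: C5, N1, H8, C8, N4 and N6. The two molecules that meet are `N[NH:6][NH:4][CH3:8]` and `[H]/[N:1]=[C:5](/C)N`. In the former, the methyl carbon C8 carries H8 and is bonded to N4, which in turn is bonded to N6 of the chain of three nitrogen atoms. In the latter, C5 is drawn with a double bond to N1 and bears a methyl group and an amino group.

The products `[NH:4]=[CH2:8]` and `C[C:5](N)([NH2:1])[NH:6]N` tell which bonds must change. N6-C5 forms and H8-N1 forms, so both ends of the carbon-nitrogen double bond of the amidine take up a new partner. C8-H8 breaks and N4-N6 breaks, which releases C8 and N4 as a small fragment of their own. C5-N1 drops to a single bond. C8-N4 rises to a double bond. Two bonds form and two bonds break in the same step, and the whole reaction reads `N[NH:6][NH:4][CH3:8].[H]/[N:1]=[C:5](/C)N>>[NH:4]=[CH2:8].C[C:5](N)([NH2:1])[NH:6]N`.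

The saddle point and the minima on both sides were optimised at B3LYP-D3(BJ)/def2-SVP in the gas phase; every other level enters as a single point on these structures. How high is the barrier of this step, and how much does the number depend on the level that is named with it? How does the energy of the products compare with that of the reactants at each level?

As to convention, what follows is electronic energy at B3LYP-D3(BJ)/def2-SVP in the gas phase wherever nothing else is named, with each barrier counted from the separated molecules. For the climb to the saddle point, keeping the structures of the saddle point and of the minima on both sides as B3LYP-D3(BJ)/def2-SVP gave them, the barrier in electronic energy above the separated molecules in the gas phase is 57.6 kcal/mol at B3LYP-D3(BJ)/def2-SVP, 65.8 kcal/mol at B3LYP/def2-SVP and 61.0 kcal/mol at M06-2X/def2-TZVP.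

The reaction energies come next, in the same order of levels. The geometry's own level gives a reaction energy of -6.6 kcal/mol in electronic energy between the separate, relaxed molecules of the two sides at B3LYP-D3(BJ)/def2-SVP in the gas phase. The second level yields a reaction energy of -4.6 kcal/mol in electronic energy between the separate, relaxed molecules of the two sides at B3LYP/def2-SVP//B3LYP-D3(BJ)/def2-SVP in the gas phase. The third level has a reaction energy of -10.1 kcal/mol in electronic energy between the separate, relaxed molecules of the two sides at M06-2X/def2-TZVP//B3LYP-D3(BJ)/def2-SVP in the gas phase.

What remains are the shifts of the barrier against the geometry's own level. In electronic energy in the gas phase, the change from B3LYP-D3(BJ)/def2-SVP to B3LYP/def2-SVP//B3LYP-D3(BJ)/def2-SVP raises the barrier, counted from the separated molecules, by 8.2 kcal/mol. In electronic energy in the gas phase, the change from B3LYP-D3(BJ)/def2-SVP to M06-2X/def2-TZVP//B3LYP-D3(BJ)/def2-SVP raises the barrier, counted from the separated molecules, by 3.4 kcal/mol.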